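I start where the forecaster started. It could see the structures, the bonds that change, the level and the medium. It could see no number of the calculation. Here is the step: `COC(=O)[C:7](S(C)(=O)=O)=[N+:3]=[N-:2].C[C:4]#[C:1]Br>>COC(=O)[C@:7]1(S(C)(=O)=O)[N:3]=[N:2][C:4](C)=[C:1]1Br`. The step drawn here, read from left to right, is a 1,3-dipolar cycloaddition of a diazo compound to an alkyne. Partner A is `COC(=O)[C:7](=[N+:3]=[N-:2])S(C)(=O)=O`, which bears N2, N3 and C7, and partner B is `C[C:4]#[C:1]Br`, which bears C1 and C4.

I read the drawing before anything else. C7 carries the ester group and the methylsulfonyl group. C4 carries a methyl group, and C1 carries the bromine. Two bonds form: C7-C1 and N2-C4. No bond breaks. The product holds a ring of five atoms: C7, N3, N2, C4 and C1. C7-N3 drops to a single bond. C1-C4 drops to a double bond. That much is on the page, and I commit to it.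

Now the forecast. The forecaster reasoned that both groups on C7 would withdraw electrons strongly. It concluded that partner A would be electron-poor and only modestly reactive toward an ordinary alkyne. It judged that partner B would be neither clearly rich nor clearly poor, with a weakly withdrawing bromine and a weakly donating methyl group. It reasoned that matching such partners would cost electronic energy. It also expected a large entropy cost from two molecules becoming one. Then the forecaster guessed a value for the free-energy barrier.

The forecaster assumed that carbon-carbon bond formation would lead. It expected C7-C1 to be shorter than N2-C4 at the transition state. It reasoned that the two groups on C7 would temper the nucleophilicity of that carbon, so the difference should stay moderate. It guessed a value for each of the two lengths. It pictured both forming bonds as clearly engaged and short of complete. It concluded that the transition state would be central.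

Now I turn to the calculation, and I take the energies one at a time. Unless the sentence names something else, read every energy as free energy (low modes after Grimme, 1 atm) at ωB97X-D/def2-TZVP on geometries from B3LYP-D3(BJ)/def2-SVP in the gas phase and every barrier as measured from the separated molecules. I want the whole step before the climb. For the two ends of the step I write down a -30.1 kcal/mol reaction energy at ωB97X-D/def2-TZVP//B3LYP-D3(BJ)/def2-SVP in the gas phase, in free energy (low modes after Grimme, 1 atm), between the separate, relaxed molecules of the two sides. Now the climb, and electronic energy comes first. The calculation yields a 16.6 kcal/mol barrier at B3LYP-D3(BJ)/def2-SVP in the gas phase, in electronic energy, above the separated molecules. Free energy is what I am after, so I go through the functionals one by one. With the saddle point and the minima on both sides kept as optimised at B3LYP-D3(BJ)/def2-SVP, the barrier in free energy (low modes after Grimme, 1 atm) above the separated molecules in the gas phase comes to 29.8 kcal/mol at B3LYP-D3(BJ)/def2-SVP, 34.6 kcal/mol at M06-2X/6-31G(d), 30.7 kcal/mol at PBE0-D3(BJ)/def2-SVP, 36.2 kcal/mol at ωB97M-V/def2-TZVP and 39.7 kcal/mol at ωB97X-D/def2-TZVP. The blind forecast of 31.0 kcal/mol for the barrier in free energy (low modes after Grimme, 1 atm) above the separated molecules at ωB97X-D/def2-TZVP//B3LYP-D3(BJ)/def2-SVP in the gas phase was 8.7 kcal/mol too low.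

Next question: what happens to the electronic barrier in a continuum? I take the polar medium. The barrier, counted from the separated molecules, rises by 2.6 kcal/mol on the way from the gas phase into a conductor-like polarizable continuum model of acetonitrile, at B3LYP-D3(BJ)/def2-SVP, in electronic energy. Now the other medium. The barrier, counted from the separated molecules, rises by 1.4 kcal/mol on the way from the gas phase into a conductor-like polarizable continuum model of toluene, at B3LYP-D3(BJ)/def2-SVP, in electronic energy.

What does each partner pay to reach the saddle point? The electronic distortion energy of partner B at B3LYP-D3(BJ)/def2-SVP in the gas phase, 14.4 kcal/mol, is smaller than that of partner A, 20.5 kcal/mol. The two distorted partners then meet with an electronic interaction energy of -18.4 kcal/mol between the two distorted partners at the transition state at B3LYP-D3(BJ)/def2-SVP in the gas phase.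

Geometry is next, and I begin with the shape of the path. The path has a single stage. Along the path C7-C1 and N2-C4 change together. Now I look at the saddle point itself, bond by bond. The optimised structure has a C7-C1 distance of 2.30 Å at the transition state. The forecast of 2.30 Å for C7-C1 was exactly right, which counts as a hit. At the other new bond I read an N2-C4 distance of 2.21 Å. The forecast of 2.50 Å for N2-C4 was 0.29 Å too long. The guess that C7-C1 would be shorter than N2-C4 at the transition state does not hold. For comparison, the path ends with a C7-C1 distance of 1.49 Å at the product end of the path and an N2-C4 distance of 1.43 Å.

Distances are one measure, and I want a second one. The bond orders are of Wiberg's kind, in the IAO basis and the charges are IAO charges, at B3LYP-D3(BJ)/def2-SVP. I begin with the atoms of the new carbon-carbon bond. At C7 I note a charge of -0.37 e on C7 at the reactant end of the path, and the saddle point brings a charge of -0.26 e on C7 at the transition state. At C1 I note a charge of -0.24 e on C1 at the reactant end of the path, and the saddle point brings a charge of -0.23 e on C1 at the transition state.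

Now the bonds drawn in the reactants. The saddle point has a C7-N3 bond order of 1.25 at the transition state, a C1-C4 bond order of 2.44 and an N3-N2 bond order of 2.30. Then the new bonds. The bond order of C7-C1 at the transition state, 0.28, and that of N2-C4, 0.28, are about the same. At the transition state, C7-C1 and N2-C4 are about equally far along. C7-C1 has covered 28% of the way to its product bond order at the transition state, and N2-C4 has covered 26% of the way to its product bond order. The two forming bonds have made 27% of their change in bond order on average. That brings me to the place of the saddle point on the path. The blind forecast that the transition state would be central does not hold: the transition state is early.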